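`O=[C:4]([CH:1]=[N+:9]=[N-:3])[CH2:6]Cc1c(F)c(F)c(F)c(F)c1F`

Start with the drawing. C4 is a carbonyl carbon with two neighbours besides its oxygen: C1 and the methylene carbon C6. C1 bears one hydrogen and the diazo group, with N9 bound directly to it and N3 at the far end. From C6 a second methylene leads on to a benzene ring that carries five fluorines.

The step as drawn: `O=[C:4]([CH:1]=[N+:9]=[N-:3])[CH2:6]Cc1c(F)c(F)c(F)c(F)c1F>>[N:3]#[N:9].O=[C:4]=[CH:1][CH2:6]Cc1c(F)c(F)c(F)c(F)c1F`.

As drawn, from left to right, this step is a Wolff rearrangement.

Reading the two sides against each other, C6-C1 forms while C6-C4 and C1-N9 break, all in the same step. C4-C1 rises to a double bond and N9-N3 to a triple bond, and the product side shows a ketene next to free dinitrogen.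

What could one say from these structures alone? The forecaster reasoned that losing dinitrogen alone would be strongly uphill. It thought the migration of C6 and the formation of the ketene would reduce that cost. A plain primary alkyl carbon should migrate reasonably well. The fluorinated ring should weaken that migration only slightly through inductive withdrawal. The forecaster guessed its barrier from these points. For the overall energy, the forecaster argued that forming dinitrogen would be a strong driving force. It reasoned that the ketene would beat the zwitterionic diazo reactant, so the electronic energy should be clearly downhill.

Now the energies, with one convention for everything below: what follows is electronic energy at ωB97M-V/def2-TZVP on geometries from B3LYP-D3(BJ)/def2-SVP in the gas phase wherever nothing else is named, with each barrier counted from the reactant at its lowest located minimum.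

The calculation finds a barrier in electronic energy above the reactant at its lowest located minimum at ωB97M-V/def2-TZVP//B3LYP-D3(BJ)/def2-SVP in the gas phase that comes to 34.6 kcal/mol.

The blind forecast of 27.0 kcal/mol for the barrier in electronic energy above the reactant at its lowest located minimum at ωB97M-V/def2-TZVP//B3LYP-D3(BJ)/def2-SVP in the gas phase came out 7.6 kcal/mol too low.

That is the bare electronic climb, and the other kinds of energy can be stepped through from there. Zero-point vibration comes in with a barrier in electronic energy with zero-point energy above the reactant at its lowest located minimum at ωB97M-V/def2-TZVP//B3LYP-D3(BJ)/def2-SVP in the gas phase that comes to 30.6 kcal/mol. Enthalpy brings a barrier in enthalpy above the reactant at its lowest located minimum at ωB97M-V/def2-TZVP//B3LYP-D3(BJ)/def2-SVP in the gas phase that comes to 31.4 kcal/mol.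

The free energy of activation is the difference in free energy between the saddle point and the reactant, the quantity that enters a rate.

The harmonic treatment yields a barrier in free energy (harmonic, 1 atm) above the reactant at its lowest located minimum at ωB97M-V/def2-TZVP//B3LYP-D3(BJ)/def2-SVP in the gas phase that comes to 28.9 kcal/mol. Changing the standard state gives a barrier in free energy (harmonic, 1 M) above the reactant at its lowest located minimum at ωB97M-V/def2-TZVP//B3LYP-D3(BJ)/def2-SVP in the gas phase that comes to 28.9 kcal/mol. Treating the low modes after Grimme gives a barrier in free energy (low modes after Grimme, 1 atm) above the reactant at its lowest located minimum at ωB97M-V/def2-TZVP//B3LYP-D3(BJ)/def2-SVP in the gas phase that comes to 29.5 kcal/mol. The same treatment on the other standard state gives a barrier in free energy (low modes after Grimme, 1 M) above the reactant at its lowest located minimum at ωB97M-V/def2-TZVP//B3LYP-D3(BJ)/def2-SVP in the gas phase that comes to 29.5 kcal/mol.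

The starting point of the count is worth a note too. Counting from the path's own reactant end, the calculation has a barrier in electronic energy above the minimum at the reactant end of the path at ωB97M-V/def2-TZVP//B3LYP-D3(BJ)/def2-SVP in the gas phase that comes to 34.6 kcal/mol.

Last, where the step leads.

The path ends with a -34.7 kcal/mol reaction energy in electronic energy between the minima at the two ends of the path at ωB97M-V/def2-TZVP//B3LYP-D3(BJ)/def2-SVP in the gas phase.

The geometry level shows a -24.3 kcal/mol reaction energy in electronic energy between the minima at the two ends of the path at B3LYP-D3(BJ)/def2-SVP in the gas phase.

The separated products give a -33.5 kcal/mol reaction energy in electronic energy between the separate, relaxed molecules of the two sides at ωB97M-V/def2-TZVP//B3LYP-D3(BJ)/def2-SVP in the gas phase.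

The blind forecast of -22.0 kcal/mol for the reaction energy in electronic energy between the separate, relaxed molecules of the two sides at ωB97M-V/def2-TZVP//B3LYP-D3(BJ)/def2-SVP in the gas phase came out 11.5 kcal/mol too high.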